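`CC(C)C[N+:7](=[CH2:4])[CH-:10]/[CH:8]=[CH:5]\[CH3:2]`

You are looking for two bonds, H2-C4 and H2-C2, in this reaction: `CC(C)C[N+:7](=[CH2:4])[CH-:10]/[CH:8]=[CH:5]\[CH3:2]>>CC(C)C[N:7]([CH3:4])/[CH:10]=[CH:8]\[CH:5]=[CH2:2]`. As drawn, from left to right, this step is a [1,6] shift of hydrogen from a methyl group, cis to the dipole on the far carbon of the vinyl group, to the methylene end of a vinyl azomethine ylide, giving an N-methyl-1-aminodiene.

Which bond is new on the product side? It is H2-C4: there you find the former H2 on C4. And which bond is gone? It is H2-C2, which holds H2 on C2 in the reactant. Count the hydrogens and you can read this straight off the drawing: C2 carries three in the reactant and two in the product, and C4 carries two in the reactant and three in the product.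

What is the reactant? It is a neutral molecule with a formal plus charge on N7, a formal minus charge on C10, and an isobutyl group on N7. What is the product? It is a molecule with no formal charge on any atom. Now follow the chain from C2 through C5, C8, C10 and N7 to C4: that is six atoms, with C2 and C4 at its ends. N7-C4 drops to a single bond. C5-C8 drops to a single bond as well. C8-C10 rises to a double bond, and C2-C5 rises to a double bond. What has become of the two ends? C2 is now a methylene end, and C4 is a methyl group on N7. In the product, N7 and C5 stand cis across C8-C10.

The geometries, the harmonic frequencies and the energies all come from one level, B3LYP-D3(BJ)/def2-SVP in the gas phase; both reaction energies are differences between the reactant and the product, each at its lowest located minimum, product side less reactant side; in this class one molecule becomes another; 298.15 K, every species an ideal gas at 1 atm; the entropy term means minus the temperature times the entropy of the product side less that of the reactant side, so lost entropy shows as a plus. In electronic energy the reaction energy is -22.0 kcal/mol, in free energy -20.4 kcal/mol: this step's correction comes to +1.6 kcal/mol. By itself the entropy term is +0.7 kcal/mol: no molecule is gained or lost, so almost none of the free motion becomes vibration, or vibration free motion; the remaining +0.9 kcal/mol of the correction comes from zero-point energy and thermal enthalpy. Over 17,607 computed steps of every class in which one molecule becomes another (up to 26 non-hydrogen atoms), the corrections have their median at +0.1 kcal/mol; -1.6 kcal/mol to +3.1 kcal/mol holds four in five; without a class to go by, the rule by the count of molecules gives the estimate: the electronic reaction energy itself, with a margin of 3.0 kcal/mol. Within the class, over 127 counted steps, the correction has its median at +1.4 kcal/mol; +0.3 kcal/mol to +2.5 kcal/mol holds four of five; this step's own correction lies inside that range. Knowing the class sharpens the estimate: add 1.4 kcal/mol to the electronic reaction energy of a further step to reach the one in free energy, margin 1.1 kcal/mol (how far that range reaches from its median: at least four in five of the counted steps stay within that margin); neither margin says how accurate a reaction energy is at this level: each measures the spread of the correction; the class's margin, 1.1 kcal/mol, is more than half of its median correction's 1.4 kcal/mol: the class's rule tells the sign of the correction rather than its size. This step by the count of molecules: -22.0 kcal/mol unchanged, against -20.4 kcal/mol from the calculation, a gap of 1.6 kcal/mol, inside the count's margin of 3.0 kcal/mol. By the class's rule the estimate is -22.0 kcal/mol plus 1.4 kcal/mol, or -20.6 kcal/mol: a gap of 0.2 kcal/mol to the computed -20.4 kcal/mol, inside that rule's margin of 1.1 kcal/mol; here the class's rule comes nearer.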